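Let us put on the board what the forecaster could see, and what it could not. It could see the reactant `CC(C)(C=O)C(N)N` and the two products, `CC(C)=CN` and `NC=O`, with the reacting atoms labelled as in `C[C:7](C)([CH:9]=O)[CH:4](N)[NH2:2]>>C[C:7](C)=[CH:4]N.O=[CH:9][NH2:2]`. It was given the list of bonds that change, the level of theory and the medium. It saw no energy, no length and no bond order from the calculation.

We read the drawing ourselves. C7 is a quaternary carbon that carries two methyl groups, the aldehyde carbon C9 and the carbon C4. C4 bears two amino groups, and one of them is N2. In this step N2-C9 forms. C7-C9 breaks, and C4-N2 breaks. C7-C4 rises to a double bond. N2, C4, C7 and C9 are joined one to the next, so the reacting atoms form a ring of four atoms at the transition state.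

Now the forecast. The forecaster reasoned that such a four-membered arrangement should be costly. It argued that N2 would have to approach the carbonyl carbon at an awkward angle. Against that, the forecaster thought the carbonyl carbon should accept the nitrogen lone pair readily, so that N2-C9 bonding could begin while C7-C9 was still largely in place. It also expected the amino group that stays on C4 to support positive character there as N2 departs. The two methyl groups on C7 were thought to weaken the departing carbon-carbon bond. Weighing the ring against this assistance, the forecaster guessed a barrier that would be high yet eased by the help. The forecaster reasoned that making and breaking are coupled through the same ring, so it expected a transition state roughly midway. It expected N2-C9 to be the shorter of the two distances it named and C7-C9 to be stretched but not yet severed.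

We turn to the geometry of the saddle point. The new bond comes up on the board as our opening item: the optimised structure has an N2-C9 distance of 1.58 Å at the transition state, and the same pair of atoms ends with an N2-C9 distance of 1.36 Å at the product end of the path. On this contact, the blind forecast of 1.95 Å for N2-C9 at the transition state is 0.37 Å longer than the calculated value. Next we look at the carbon-carbon bond that must go. It starts with a C7-C9 distance of 1.52 Å at the reactant end of the path, and the calculation finds a C7-C9 distance of 1.66 Å at the transition state. The forecast of 2.12 Å for C7-C9 is 0.46 Å longer than the calculated value. The third bond of the ring shows a C4-N2 distance of 1.46 Å at the reactant end of the path and then a C4-N2 distance of 2.05 Å at the transition state. The motion across the saddle point has a single imaginary frequency of 385i cm-1, and within it C4-N2 makes up 79% of the stretching of the three forming and breaking bonds in the imaginary mode.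

How far has each bond come? A word on terms: by bond order is meant the Wiberg bond order in the IAO basis, by charge the IAO charge, at B3LYP-D3(BJ)/def2-SVP. With that settled, N2-C9 stands at 63% of its change in bond order at the transition state, and C4-N2 stands at 61% of its change in bond order. For the carbon-carbon bond, C7-C9 stands at 21% of its change in bond order. We also note that on average the three forming and breaking bonds stand at 48% of their change in bond order. As to where the saddle point sits, the blind forecast that the transition state would be central holds: this is a central transition state.

That leaves the height. Our convention for it: what follows is electronic energy at ωB97M-V/def2-TZVP on geometries from B3LYP-D3(BJ)/def2-SVP in the gas phase wherever nothing else is named, with each barrier counted from the minimum at the reactant end of the path. The two ends of the path are separated by a -0.2 kcal/mol reaction energy in electronic energy between the minima at the two ends of the path at ωB97M-V/def2-TZVP//B3LYP-D3(BJ)/def2-SVP in the gas phase. The climb itself comes out as a 45.1 kcal/mol barrier in electronic energy above the minimum at the reactant end of the path at ωB97M-V/def2-TZVP//B3LYP-D3(BJ)/def2-SVP in the gas phase. For the height, the blind forecast of 41.0 kcal/mol for the barrier in electronic energy above the minimum at the reactant end of the path at ωB97M-V/def2-TZVP//B3LYP-D3(BJ)/def2-SVP in the gas phase lies 4.1 kcal/mol under the calculated value.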